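Which moves on sooner in this step, the bond that forms or the bond that breaks? The step is drawn as `Br/[CH:1]=[CH:5]/[CH2:8][N:7]=[N+:2]=[N-:9]>>Br[C@@H:1]([N:9]=[N+:2]=[N-:7])[CH:5]=[CH2:8]`. The step drawn here, read from left to right, is a [3,3]-sigmatropic shift of an allylic azide (Winstein rearrangement). Reading the two sides atom by atom, N9-C1 forms and N7-C8 breaks, so the three-nitrogen chain changes its point of attachment from C8 to C1, and N7 becomes its free end. C5-C1 drops to a single bond and C8-C5 rises to a double bond. The receiving carbon, C1, carries the bromine and one hydrogen; C8 starts as a methylene group bearing the chain. N9-N2 and N2-N7 are drawn double on both sides, so the drawing alone is silent about them. Does the chain let go of C8 and pass through an intermediate, or is there one saddle point between the two sides? The path has a single stage.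

How long are the two reacting bonds at that saddle point? The path starts with N7-C8 at 1.48 Å at the reactant end of the path and ends with N9-C1 at 1.43 Å at the product end of the path. Between these ends, N9-C1 at the transition state, 2.09 Å, is shorter than N7-C8, 2.16 Å. Bond orders are Wiberg bond orders in the IAO basis and charges are IAO charges, at B3LYP-D3(BJ)/def2-SVP. How far has each bond travelled by then? The saddle point carries a bond order of 0.37 for N9-C1 at the transition state and a bond order of 0.32 for N7-C8. N9-C1 has covered 36% of the way to its product bond order, while N7-C8 has covered 67% of the way to its product bond order. Along the path N9-C1 lags behind N7-C8. Where between the two ends does the saddle point lie? The two forming and breaking bonds have made 51% of their change in bond order on average at the transition state, and the transition state is central. Along the carbon frame the saddle point has a bond order of 1.52 for C8-C5 at the transition state and a bond order of 1.41 for C5-C1. Inside the nitrogen chain the calculation finds a bond order of 1.88 for N9-N2 and a bond order of 1.93 for N2-N7.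

Which way does charge move across the new contact? The attacking end of the chain has N9 with a charge of -0.18 e at the reactant end of the path and N9 with a charge of -0.30 e at the transition state. The receiving carbon has C1 with a charge of -0.20 e at the reactant end of the path and C1 with a charge of -0.11 e at the transition state.

How high is the climb to this saddle point, and where does the step end? The level is ωB97M-V/def2-TZVP//B3LYP-D3(BJ)/def2-SVP in the gas phase and the energies are given in free energy (harmonic, 1 M), unless something else is named; a barrier is counted from the reactant at its lowest located minimum. The calculation arrives at a 29.9 kcal/mol barrier in free energy (harmonic, 1 M) above the reactant at its lowest located minimum at ωB97M-V/def2-TZVP//B3LYP-D3(BJ)/def2-SVP in the gas phase. The step ends with a reaction energy of -0.6 kcal/mol in free energy (harmonic, 1 M) between the separate, relaxed molecules of the two sides at ωB97M-V/def2-TZVP//B3LYP-D3(BJ)/def2-SVP in the gas phase.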